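Take the step as drawn, and start with the bonds that form and break: `[Pd:2]([C@H:5](C(OC)=O)[CH2:4]c1c(C)c2/C(CCc2cc1C)=N/NC(=S)N)(<-[C:6]1N(c2c(C)cc(cc2C)C)C=CN1c1c(cc(C)cc1C)C)[Br:3]>>[PdH:2]<-1([Br:3])(<-[CH:4](c2c(C)c3/C(CCc3cc2C)=N/NC(N)=S)=[CH:5]1C(OC)=O)<-[C:6]1N(c2c(C)cc(C)cc2C)C=CN1c1c(C)cc(C)cc1C`

In the drawing Pd2-H4 forms while C4-H4 breaks; C4 joins Pd2 as part of the bound alkene. In kind, the step is a beta-hydride elimination at palladium. What sits on the metal? At the start Pd2 carries a dimesityl imidazolylidene carbene and bromide. Though it is not drawn, at the start H4 and C4 are already held by Pd2, an agostic contact. Now read the carbon chain outward from the metal: C5 carries the methyl ester, and C4 carries an aryl ring with methyl groups on both flanks of the bond to C4. That ring is fused to a carbocycle, whose imine carbon leads out to a thiourea end. OrbMol v2 (a neural network potential) gave both energies and geometries.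

A forecaster was given the kind of step, the drawing and a short note on the start, and no number. It reasoned that the agostic start had already paid for much of the approach, leaving only a short transfer of H4 to the metal, and it looked for a low barrier. It saw C5 opposite the strongly donating carbene, which weakened the hold on C5, and H4 heading for a comfortable place opposite the weak donor bromide. Against that it weighed the ester, which steadied the carbon-metal bond at the start, and the crowded aryl on C4, which resisted the tight metal contact the alkene needed. It judged that the alkene, conjugated with both aryl and ester and accepting back-donation from the metal, left the product only mildly uphill. From a step running slightly uphill it placed the saddle point somewhat late, with Pd2-H4 already near its final value and C4-H4 substantially stretched.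

Hold that forecast in mind as you read on. OrbMol v2 was fitted to ωB97M-V/def2-TZVPD, and a small network taught at that level on like steps corrected the electronic energies. Now turn to the energies of this path. The measure is gas-phase electronic energy, from the starting minimum. How tall is the barrier? The path crosses a saddle point 4.4 kcal/mol above the start. The path started from a single initial conformer. For the barrier the forecast came to 7.0 kcal/mol, 2.6 kcal/mol too high. Where does the path end? The second minimum sits 2.1 kcal/mol above the first. On end minus start the forecaster said 4.0 kcal/mol, which is 1.9 kcal/mol too high. How much weight can these energies carry? One barrier of the step, forward or back, is near the error of the method. The electronic energies hold no zero-point energy, and a hydrogen moves in this step.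

How far along is H4 at the saddle? C4-H4 is 1.18 Å in the reactant form and 1.68 Å in the transition state. For C4-H4 in the transition state the guess was 1.42 Å, 0.26 Å too short. Pd2-H4 moves from 1.56 Å at the saddle to 1.54 Å in the product form. On Pd2-H4 at the saddle point the forecaster offered 1.60 Å, which is 0.04 Å too long. What of the carbons that become the alkene? Pd2-C4 goes from 2.32 Å in the reactant form to 2.24 Å at the transition state. Pd2-C5 moves from 2.02 Å through 2.13 Å at the saddle to 2.26 Å. In the reactant form C5-C4 is 1.50 Å, at the transition state 1.41 Å, in the product form 1.37 Å. And the ligands that stay on the metal? Pd2-C6 is 2.10 Å in the reactant form, 2.05 Å at the saddle and 2.00 Å in the product form. Pd2-Br3 is 2.44 Å in the reactant form, 2.50 Å in the transition structure and 2.54 Å in the product form.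

Which arrangement around the metal does the path follow? At the start C5 stands across Pd2 from C6, at the end the former H4 from Br3; rearranged forms were not computed. The bound alkene ends with its two groups on one side of the double bond. Keep the frame of all this in view. This is one step of the cycle, from a complex treated as formed.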